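`C1CC([C:7]([CH2:9][CH2:4][CH:3]=[CH2:5])=[CH2:1])C1`

Six carbon atoms carry everything that changes here, and they close into a ring: C1, C7, C9, C4, C3 and C5. The molecule is `C1CC([C:7]([CH2:9][CH2:4][CH:3]=[CH2:5])=[CH2:1])C1`. C7 bears a cyclobutyl group, which keeps all its bonds. C7 is drawn with a double bond to the methylene C1 and a single bond to C9. C9 is joined to C4, C4 to C3, and C3 is drawn with a double bond to the terminal methylene C5. The only gap in the ring of reacting atoms lies between C5 and C1.

What has to happen? The whole change reads `C1CC([C:7]([CH2:9][CH2:4][CH:3]=[CH2:5])=[CH2:1])C1>>C1CC([C:7](=[CH2:9])[CH2:1][CH2:5][CH:3]=[CH2:4])C1`. C5-C1 forms. C4-C9 breaks. C3-C4 rises to a double bond, and so does C9-C7. C5-C3 drops to a single bond, and so does C7-C1. Without its labels the product is `C=CCCC(=C)C1CCC1`, the same connectivity as the starting molecule, with the atoms in exchanged roles. At the transition state the six reacting atoms form a chair.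

A sceptic takes nothing from the drawing beyond this. Three things are open. Where on the path does the transition state lie? How do the changes of C5-C1 and C4-C9 stand against each other along the way? How high is the climb?

To follow a bond along a path one needs a measure of it, and the bond orders are of Wiberg's kind, in the IAO basis. To follow the energy one needs a convention: what follows is electronic energy at B3LYP-D3(BJ)/def2-SVP in the gas phase wherever nothing else is named, with each barrier counted from the minimum at the reactant end of the path.

Start at the reactant end and look at the open gap and at the bond opposite it. There, 2% into the stretch of the path in which the bonds change, the electronic energy at B3LYP-D3(BJ)/def2-SVP in the gas phase stands at 11.1 kcal/mol above the minimum at the reactant end of the path; C5-C1 is 2.59 Å long (bond order 0.06), C4-C9 is 1.58 Å long (0.94).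

The next thing to know is whether a resting place interrupts the way across. In the calculation, the path has a single stage.

Now the position of the saddle point. On this count the transition state lies at 50% of the stretch of the path in which the bonds change, and judged by how far the bond changes have come, the transition state is central.

What do the two bonds look like at that place? Look again at the pair of distances and the pair of bond orders: 50% into the stretch of the path in which the bonds change, the electronic energy at B3LYP-D3(BJ)/def2-SVP in the gas phase stands at 32.9 kcal/mol above the minimum at the reactant end of the path; C5-C1 is 2.05 Å long (bond order 0.50), C4-C9 is 2.05 Å long (0.50).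

How does each bond's own progress place it on the path? For the closing bond, C5-C1 reaches half of its change at 50% of the stretch of the path in which the bonds change. For the opening bond, C4-C9 reaches half of its change at 50% of that stretch.

Then the far end, where the same two distances are the thing to inspect. Here 98% into the stretch of the path in which the bonds change, the electronic energy at B3LYP-D3(BJ)/def2-SVP in the gas phase stands at 11.0 kcal/mol above the minimum at the reactant end of the path; C5-C1 is 1.58 Å long (bond order 0.94), C4-C9 is 2.59 Å long (0.06).

That leaves the height, and the question of how it depends on the method that evaluates it. The geometry's own method yields a barrier in electronic energy above the minimum at the reactant end of the path at B3LYP-D3(BJ)/def2-SVP in the gas phase that comes to 32.9 kcal/mol. A second evaluation on the same structures yields a barrier in electronic energy above the minimum at the reactant end of the path at ωB97M-V/def2-TZVP//B3LYP-D3(BJ)/def2-SVP in the gas phase that comes to 38.1 kcal/mol.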